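Read the labels in `c1ccc(-[c:5]2o[cH:6][cH:1][cH:3]2)cc1.N#C[C:4]#[C:8]C#N>>N#C[C:4]1=[C:8](C#N)[C@H:6]2O[C@:5]1(c1ccccc1)[CH:3]=[CH:1]2`: you have to make two bonds, C5-C4 and C6-C8, and the drawing severs no link between two atoms outright. The step drawn here, read from left to right, is a Diels-Alder reaction with an alkyne as the dienophile.

What goes in on the left? The first molecule, `c1ccc(-[c:5]2[cH:3][cH:1][cH:6]o2)cc1`, is a furan, a five-membered ring of one oxygen and four carbons, and it carries a phenyl group on C5. The second, `N#C[C:4]#[C:8]C#N`, is dicyanoacetylene, an alkyne with a cyano group on each of C4 and C8. And what comes out on the right? One molecule, `N#CC1=C(C#N)[C@@]2(c3ccccc3)C=C[C@@H]1O2`, a bicyclic ether that holds every atom of both partners.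

Now take the reacting atoms in turn. Where does the phenyl group end up? It stays on C5, and C5 now carries four single bonds, one of them the new C5-C4. C6 bears a hydrogen on both sides, and it also carries four single bonds, one of them the new C6-C8. What happens to the old furan bonds? C5-C3 drops to a single bond, C1-C6 drops to a single bond, and C3-C1 rises to a double bond. C4-C8 is triple on the left and double on the right, and a cyano group stands on each of its carbons on both sides. The product holds a six-membered carbon ring. Its oxygen stands as a single-atom bridge between C5 and C6.

A single level serves throughout, B3LYP-D3(BJ)/def2-SVP in the gas phase, for geometries and harmonic frequencies too; each reaction energy is the difference between the separate, relaxed molecules of the two sides: what the product side has, less what the reactant side has; throughout this class two molecules become one. The correction of this step is +2.2 kcal/mol: its reaction energy is -11.7 kcal/mol in electronic energy and -9.5 kcal/mol with zero-point energy. The correction is a change in zero-point energy, the energy that every vibration keeps even at absolute zero: two molecules end as one, so free motion has turned into further vibrations, and the product side holds more zero-point energy. Across all classes, over 22,029 computed steps in which two molecules become one (none larger than 28 non-hydrogen atoms), the middle one of the corrections is +4.5 kcal/mol; four in five stay between +3.4 kcal/mol and +5.6 kcal/mol; a step of an unknown class can go by this: add 4.5 kcal/mol to its electronic reaction energy, give or take 1.1 kcal/mol. That count is mostly of cycloadditions, though, and a whole class of any kind can lie outside its margin. Among 121 counted steps of this class the median correction is +4.5 kcal/mol; +3.7 kcal/mol to +5.2 kcal/mol holds four in five; this step's own correction lies under that range. To estimate the reaction energy with zero-point energy of a further step of this class, add 4.5 kcal/mol to its electronic reaction energy and allow 0.8 kcal/mol (how far that range reaches from its median); both margins are on the correction between the two kinds of energy, neither on the level's own error. Worked on this step, the rule by the count of molecules gives -7.2 kcal/mol; computed: -9.5 kcal/mol; 2.3 kcal/mol apart, outside the count's margin of 1.1 kcal/mol. By the class's median, -11.7 kcal/mol plus 4.5 kcal/mol, the estimate for this step is -7.2 kcal/mol: a gap of 2.3 kcal/mol to the computed -9.5 kcal/mol, outside the class's margin of 0.8 kcal/mol; of the two rules neither lands nearer. On the same geometries the more reliable ωB97M-V/def2-TZVP gives this step an electronic reaction energy of -20.1 kcal/mol.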